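How far does the barrier of the step `N[C:3](=O)[CH2:2][NH:7][N:1]=[O:5]>>[NH:7]=[CH2:2].N[C:3](=O)[N:1]=[O:5]` move between two kinds of calculation, and what do I allow for on a next step of its class?

Start with the bonds that have to be made and broken: C3-N1 has to be made, while C2-C3 and N7-N1 have to be broken. By its class are meant the steps of two public data sets, computed anew, that share its pattern of bonds formed, broken and changed in order between the same elements.

Now let us read the reactant along its chain. The reactant `N[C:3](=O)[CH2:2][NH:7][N:1]=[O:5]` is one open chain with no ring as drawn, and no atom in it carries a formal charge. At one end stands the amide carbon C3, which carries an amino group and a carbonyl oxygen and is bonded to the methylene carbon C2. C2 bears two hydrogens and is bonded in turn to N7. N7 bears one hydrogen and links C2 to N1. N1 is the nitrogen of a nitroso group: its one other partner is O5, joined to it by a drawn double bond.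

Here are the changes. C2-C3 breaks, and that parts the methylene carbon from the amide carbon. N7-N1 breaks, and that takes the nitroso group off N7. C3-N1 forms, and that places the nitroso group on the amide carbon. C2-N7 rises to a double bond. N1-O5 is drawn double on both sides. At the saddle point four of the five labelled atoms, C2, C3, N1 and N7, form a ring; O5 stands outside it.

One molecule gives two. In methanimine, `[CH2:2]=[NH:7]`, C2 keeps its two hydrogens and N7 its one. In `N[C:3](=O)[N:1]=[O:5]`, C3 now bears the amino group, the carbonyl oxygen and the nitroso nitrogen.

Counted from the minimum at the reactant end of the path: electronic energies, gas phase, geometries from B3LYP-D3(BJ)/def2-SVP throughout. Between M06-2X/def2-TZVP and ωB97M-V/def2-TZVP this step's barrier moves by -0.5 kcal/mol: from 72.6 kcal/mol to 72.1 kcal/mol. Over 48 steps of the class, computed alike, that change has a median of -1.0 kcal/mol; its middle eight tenths run from -1.9 kcal/mol to 0.0 kcal/mol: this step lies inside that span. The barrier at M06-2X/def2-TZVP with the class's median added came within 1.0 kcal/mol of the barrier at ωB97M-V/def2-TZVP in eight of ten or more of these steps: allow for as much on a next step of the class. For this step too the sum came within the allowance: 71.6 kcal/mol, 0.5 kcal/mol from its barrier at ωB97M-V/def2-TZVP; taken as it is, the barrier at M06-2X/def2-TZVP misses that at ωB97M-V/def2-TZVP by 0.5 kcal/mol; this step is one of the 48 steps counted.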